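`Cn1c(C(=O)NN2C(=O)CCS[C@H]2c2c(O)ccc(OC[CH:3]=[CH2:6])[c:9]2)cc(Br)c1Br`

A: C9 is the ring carbon that carries the radical, flanked by the carbon with the allyloxy group and the carbon with the sulfur- and nitrogen-containing ring. C3 is the inner alkene carbon, next to the ether methylene, and C6 is the terminal methylene. The step as drawn: `Cn1c(C(=O)NN2C(=O)CCS[C@H]2c2c(O)ccc(OC[CH:3]=[CH2:6])[c:9]2)cc(Br)c1Br>>Cn1c(C(=O)NN2C(=O)CCS[C@H]2c2c(O)ccc3[c:9]2[C@@H:3]([CH2:6])CO3)cc(Br)c1Br`

B: Which bonds change?

A: C3-C9 forms, and C6-C3 turns into a single bond. C6 carries the radical in the product. The drawing shows an attack of an aryl radical on an allyl group that makes a five-membered ring.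

B: What did a blind forecast make of these structures?

A: The forecaster reasoned that an aryl radical would be very reactive. It reasoned that the short tether would cost little rotational freedom. It thought the neighbouring ring would have little net effect on the barrier. The forecaster judged that imperfect orbital overlap in the constrained approach would keep the barrier from vanishing. The forecaster expected an early transition state and a long forming bond. It thought the ring constraint would draw that bond in a little.

B: How long are the two bonds at the saddle point?

A: The saddle point shows C3-C9 measuring 2.35 Å in the transition state and C6-C3 at 1.34 Å at the transition state. The forecast of 2.30 Å for C3-C9 turned out 0.05 Å too short.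

B: And for comparison?

A: The calculation yields C6-C3 of length 1.32 Å at the start of the path, and then C6-C3 at 1.48 Å at the end of the path beside C3-C9 at 1.53 Å at the path's end.

B: How high is the climb?

A: The zero is the starting minimum, in gas-phase free energy (low modes after Grimme, 1 atm and 298 K). Geometries and energies rest on OrbMol v2 (a neural network potential). The closure needs a barrier of 2.2 kcal/mol. As for the height, the blind guess of 6.0 kcal/mol for the barrier turned out 3.8 kcal/mol too high. The barrier belongs to one initial conformer.

B: Where does the step finish?

A: It closes with a -32.6 kcal/mol reaction energy, between the minima at either end. The potential imitates ωB97M-V with def2-TZVPD.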